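`C[N:7](C)[CH2:5][CH2:4][C:9](=O)O`

A dimethylamino group sits on C5 and a carboxylic acid group sits on C4, and these two methylene carbons are bonded to each other: `C[N:7](C)[CH2:5][CH2:4][C:9](=O)O>>[CH2:4]=[CH2:5].C[N:7](C)[C:9](=O)O`. The steps of one class all share one pattern of changing bonds between the same elements; in this step a carbon-nitrogen bond forms, a carbon-carbon bond breaks, a carbon-nitrogen bond breaks and a carbon-carbon single bond becomes a double bond; the members are steps that start from one molecule, taken from two public data sets and computed anew. Of a structure only the changing bonds, and which of them have an atom in common, decide on membership; 10 non-hydrogen atoms is the largest member's size.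

The reactant is an amino acid whose nitrogen, N7, is a tertiary amine nitrogen with two methyl groups and no hydrogen. Each of C4 and C5 bears two hydrogens. C9 is the acid carbon, with one doubly bonded oxygen and one hydroxyl oxygen. As drawn, N7 and C9 stand three bonds apart along the chain, through C5 and C4, and no atom carries a formal charge. Two bonds break in this step: C5-N7, which ties the nitrogen to the chain, and C4-C9, which ties the acid carbon to the chain. One new bond, N7-C9, forms, and C5-C4 rises to a double bond. At the saddle point the reacting atoms N7, C5, C4 and C9 form a ring of four atoms. One molecule gives two: ethene, whose two methylene ends are C4 and C5, and dimethylcarbamic acid, in which N7 now bears C9 directly.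

Gas phase, electronic energies, barriers from the minimum at the reactant end of the path; the geometries come from B3LYP-D3(BJ)/def2-SVP. From B3LYP/def2-SVP to B3LYP-D3(BJ)/def2-SVP this step's barrier goes from 68.9 kcal/mol to 67.0 kcal/mol: by -1.9 kcal/mol. The class's own record, 419 steps computed alike: a median move of -0.5 kcal/mol, eight of ten from -1.5 kcal/mol to +0.1 kcal/mol: this step lies under the lower end of that span. In the median the class hardly moves, by -0.5 kcal/mol: what matters is the allowance; for a next step computed alike expect the barrier at B3LYP-D3(BJ)/def2-SVP within 1.0 kcal/mol of its barrier at B3LYP/def2-SVP plus the class's median: in the class itself that held for eight of ten or more of the steps. This step's own barriers, 68.9 kcal/mol at B3LYP/def2-SVP and 67.0 kcal/mol at B3LYP-D3(BJ)/def2-SVP, differ by 1.9 kcal/mol; adding the median gives 68.4 kcal/mol and leaves 1.4 kcal/mol: outside the allowance. This step is one of the 419 steps counted.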